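Take the reaction as drawn: `CC[N+:6](=[CH2:3])[O-:1].COC[N:9]=[CH2:2]>>CC[N:6]1[CH2:3][N:9](COC)[CH2:2][O:1]1`. What sits on the reacting atoms? On the left, N6 carries an ethyl group, a double bond to the methylene carbon C3 and the negatively charged oxygen O1, and N6 itself bears the formal positive charge. In the other reactant, N9 carries a methoxymethyl group and a double bond to the methylene carbon C2. As drawn, from left to right, this step is a 1,3-dipolar cycloaddition of a nitrone to an imine. Which atoms join up? You can read the pairing off the labels: the carbon end of the nitrone goes to the nitrogen of the imine, and the oxygen end goes to the imine's carbon. C3-N9 forms and O1-C2 forms. In the same step, C3-N6 drops to a single bond and N9-C2 drops to a single bond. And what do you get? You get a neutral five-membered ring with no formal charges: C3 now stands between N6 and N9, and C2 now stands between N9 and O1. Counted from the separated molecules: electronic energies, gas phase, geometries from B3LYP-D3(BJ)/def2-SVP throughout. The transition state computed for this step is the exo one. This step's barrier reads 11.8 kcal/mol at M06-2X/def2-TZVP and 11.3 kcal/mol at ωB97M-V/def2-TZVP, a move by -0.5 kcal/mol. In its class the 65 steps computed alike have a median move of -0.7 kcal/mol; eight of ten are found in the span from -1.1 kcal/mol to -0.3 kcal/mol: this step lies inside that span. The barrier at ωB97M-V/def2-TZVP of a next step computed alike is estimated by its barrier at M06-2X/def2-TZVP with the class's median added, give or take 0.4 kcal/mol: for eight of ten or more of the counted steps the allowance was enough. Taken as it is, this step's barrier at M06-2X/def2-TZVP misses the one at ωB97M-V/def2-TZVP by 0.5 kcal/mol; the sum with the median is 11.1 kcal/mol, 0.2 kcal/mol the distance left: within the allowance. None of the 65 steps counted is this step.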